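`C=C/[CH:4]=[CH:3]\[CH:6]=[CH:5]/[CH2:9]C(F)(F)F>>C=C[CH2:4]/[CH:3]=[CH:6]\[CH:5]=[CH:9]\C(F)(F)F`

`C=C/[CH:4]=[CH:3]\[CH:6]=[CH:5]/[CH2:9]c1ncco1>>C=C[CH2:4]/[CH:3]=[CH:6]\[CH:5]=[CH:9]\c1ncco1`

The pair shown is made of two reactions of a single class: from left to right as drawn, a [1,5]-sigmatropic hydrogen shift each time.

Both reactions share one open chain of seven carbon atoms, and the same named atoms carry the same bond changes in each. On the left-hand side of the trifluoromethyl member and of the oxazol-2-yl member stands a triene: C3-C4 and C5-C6 are double bonds, and the chain ends in C9, a methylene carbon that holds H9 and the group. The right-hand side of each member is an isomer of its left-hand side, with C4 as the methylene carbon. There the H9-C4 bond forms, and the H9-C9 bond is lost. C9-C5 rises to a double bond, and C6-C3 rises to a double bond. C5-C6 drops to a single bond, and C3-C4 drops to a single bond. The one group that is changed stands on C9: a trifluoromethyl group in the trifluoromethyl member, and in the oxazol-2-yl member an oxazole ring bonded through its carbon between nitrogen and oxygen. On both sides the group sits directly on C9, an atom whose bonds change, and C9 lies four bonds from C4.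

Reaction energies are ranked with their signs, the more negative being the lower, and not ranked at 1.0 kcal/mol or less apart; gas phase and electronic energy are common to the four reaction energies; right-hand side less left-hand side, taken between the reactant and the product, each at its lowest located minimum: that is either member's reaction energy; the same structures, those optimised at B3LYP-D3(BJ)/def2-SVP, are used at both levels.

The trifluoromethyl member has a reaction energy of 6.5 kcal/mol at M06-2X/def2-TZVP, the oxazol-2-yl member one of -0.5 kcal/mol; the oxazol-2-yl member's reaction energy is the lower of the two, by 7.0 kcal/mol.

At ωB97M-V/def2-TZVP, 5.5 kcal/mol is computed as the reaction energy of the trifluoromethyl member, -0.3 kcal/mol as that of the oxazol-2-yl member, so that the oxazol-2-yl member lies 5.8 kcal/mol lower.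

The difference, the oxazol-2-yl member's reaction energy less the trifluoromethyl member's, is itself a reaction energy: that of a formal exchange, the oxazol-2-yl member's reaction run forwards and the trifluoromethyl member's run backwards.

As the level changes, the trifluoromethyl member's reaction energy shifts by -1.0 kcal/mol, the oxazol-2-yl member's by +0.2 kcal/mol; the difference was -7.0 kcal/mol and becomes -5.8 kcal/mol: a change of 1.2 kcal/mol.

Within the class (146 counted pairs from 105 reactions), the median shift of a reaction energy is 0.6 kcal/mol in size, the median change of a difference 0.2 kcal/mol; eight in ten differences change by 0.6 kcal/mol or less; of 65 pairs with a lower member at M06-2X/def2-TZVP, that member is still the lower at ωB97M-V/def2-TZVP in 63, the other one in none, and the call is too close in 2; this pair is part of that count.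

If a further pair from the class is to be judged, take the difference at ωB97M-V/def2-TZVP to be its value at M06-2X/def2-TZVP: within 0.6 kcal/mol of that value eight times out of ten; in 63 of the 65 ranked pairs the lower member stays the same; for a single reaction energy the median shift is 0.6 kcal/mol, two times the difference's 0.2 kcal/mol or more; the accuracy of either level is not what these counts test.

This pair: a change of 1.2 kcal/mol in the difference, outside the 0.6 kcal/mol that covers eight pairs in ten; the oxazol-2-yl member stays the lower member, at M06-2X/def2-TZVP and at ωB97M-V/def2-TZVP.

How often such an estimate holds was counted on some computed cases of the class; for further cases it may hold less often.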